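`C/[C:1](c1ccc(C#N)cc1)=[S+:8]\[O-:9].N#C[C:3]#[C:6]C#N>>C[C@@:1]1(c2ccc(C#N)cc2)[S:8][O:9][C:6](C#N)=[C:3]1C#N`

`C/[C:1](c1c(F)c(F)c(F)c(F)c1F)=[S+:8]\[O-:9].N#C[C:3]#[C:6]C#N>>C[C@@:1]1(c2c(F)c(F)c(F)c(F)c2F)[S:8][O:9][C:6](C#N)=[C:3]1C#N`

As drawn, from left to right, either reaction is a 1,3-dipolar cycloaddition of a sulfine (a thiocarbonyl oxide) to an alkyne.

The single change between the two structures is the aryl group on C1: a 4-cyanophenyl ring in the 4-cyanophenyl member, a pentafluorophenyl ring in the pentafluorophenyl member. The 4-cyanophenyl ring carries its cyano group on the ring carbon opposite the link to C1, and the pentafluorophenyl ring has a fluorine atom on each of its five remaining ring carbons. In both members the group is bound directly to C1, an atom at which a new bond forms. C1 also holds a methyl group and is doubly bonded to S8; S8 carries a formal positive charge and is joined to O9, which carries a formal negative charge. The alkyne partner is the same in both members: C3 and C6 are joined by a triple bond, and each bears one cyano group.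

Two bonds form, C1-C3 and O9-C6, and no bond is drawn as breaking. C1-S8 drops to a single bond, and C3-C6, triple in the alkyne, is drawn double in the product. S8-O9 is drawn single on both sides. Each product is an uncharged five-membered ring running C1, S8, O9, C6, C3. In it C1 is a saturated carbon holding the methyl group, the aryl group, S8 and C3, drawn with a defined configuration, and C3 and C6 each keep their cyano group on the ring double bond.

No lower barrier is named where the two lie within 1.0 kcal/mol; the kind of energy and the level stay the same throughout: electronic energy, at B3LYP-D3(BJ)/def2-SVP; both members' barriers are counted from the separated molecules; no structure is optimised anew in the solvent model: the geometries are the gas-phase ones. In the gas phase, the 4-cyanophenyl member has a barrier of 8.3 kcal/mol and the pentafluorophenyl member one of 8.8 kcal/mol: 0.5 kcal/mol apart, and so too close to call. In a conductor-like polarizable continuum model of acetonitrile one finds a barrier of 7.7 kcal/mol for the 4-cyanophenyl member and of 9.0 kcal/mol for the pentafluorophenyl member, a gap of 1.3 kcal/mol with the 4-cyanophenyl member as the lower. Set against the gas phase, the conductor-like model of acetonitrile moves the 4-cyanophenyl member's barrier by -0.6 kcal/mol and the pentafluorophenyl member's by +0.2 kcal/mol; the gap between the two, counted as the pentafluorophenyl member's barrier less the 4-cyanophenyl member's, changes from +0.5 kcal/mol to +1.3 kcal/mol, by 0.8 kcal/mol. Taking the counted pairs of the class together, 562 pairs of 457 reactions, by size, the median move is 3.0 kcal/mol for a barrier and 0.4 kcal/mol for a gap, and eight gaps of ten move by 1.0 kcal/mol or less; among the 276 pairs with a called gap in the gas phase the order is the same in the conductor-like model of acetonitrile for 221, the other way round for 1 and too close to call for 54; the count holds this pair too. If a further pair of this class is in question, carry the gap over from the gas phase to the conductor-like model of acetonitrile unchanged and allow 1.0 kcal/mol, which covers eight cases of ten; a barrier by itself moves by 3.0 kcal/mol in the median, at least twice as far as a gap (0.4 kcal/mol); how true the continuum model is lies outside these numbers. The gap of this pair moves by 0.8 kcal/mol, which lies within the 1.0 kcal/mol of eight in ten; too close to call in the gas phase, the pair's order is called in the conductor-like model of acetonitrile: the 4-cyanophenyl member has the lower barrier.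

How often such an estimate holds was counted on some computed cases of the class; for further cases it may hold less often.

A basis as small as def2-SVP describes oxidised sulfur poorly. Outside that comparison, on the same geometries, the more reliable ωB97M-V/def2-TZVP gives gas-phase barriers of 16.8 kcal/mol for the 4-cyanophenyl member and 18.1 kcal/mol for the pentafluorophenyl member.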